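`CS/[CH:4]=[CH:7]/[CH:2]=[CH2:5].c1coc(C[CH:9]=[O:6])c1`

Two bonds have to be made, C4-C9 and C5-O6, and you have the reaction as drawn in front of you: `CS/[CH:4]=[CH:7]/[CH:2]=[CH2:5].c1coc(C[CH:9]=[O:6])c1>>CS[C@@H:4]1[CH:7]=[CH:2][CH2:5][O:6][C@@H:9]1Cc1ccco1`. Where do those bonds start from? The diene `[CH2:5]=[CH:2]/[CH:7]=[CH:4]/SC` offers a chain of four carbons, C4, C7, C2 and C5, with the methylthio group on C4. The heterodienophile `[O:6]=[CH:9]Cc1ccco1` offers the aldehyde group, C9 and O6, and C9 carries the methylene group that links it to the furan ring. So the two ends of the chain, C4 and C5, are the atoms that reach across to C9 and O6.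

And what has to give way? Compare the two sides of the drawing. C4-C7 drops to a single bond, C2-C5 drops to a single bond, and C9-O6 drops to a single bond, while C7-C2 rises to a double bond. In the drawn product, C4, C7, C2, C5, O6 and C9 make a six-membered ring.

As drawn, from left to right, this step is a hetero-Diels-Alder reaction of a diene with a heterodienophile.

At the saddle point the reacting atoms form a ring of six atoms, and the shape is endo. You find that saddle point and the minima on both sides optimised at B3LYP-D3(BJ)/def2-SVP, and every other level you meet today is a single point on those geometries. So what is open? How high is the barrier, what is the reaction energy, and how far do these numbers differ from level to level?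

Unless something else is named, an energy here is an electronic energy at B3LYP-D3(BJ)/def2-SVP in the gas phase and a barrier is counted from the separated molecules. The calculation gives a barrier of 19.9 kcal/mol in electronic energy above the separated molecules at B3LYP-D3(BJ)/def2-SVP in the gas phase. For the step as a whole, you get a reaction energy that comes to -27.8 kcal/mol in electronic energy between the separate, relaxed molecules of the two sides at B3LYP-D3(BJ)/def2-SVP in the gas phase.

Now take M06-2X/def2-TZVP. What does the barrier come to there? This single point yields a barrier of 25.6 kcal/mol in electronic energy above the separated molecules at M06-2X/def2-TZVP//B3LYP-D3(BJ)/def2-SVP in the gas phase. The step as a whole shows a reaction energy that comes to -28.0 kcal/mol in electronic energy between the separate, relaxed molecules of the two sides at M06-2X/def2-TZVP//B3LYP-D3(BJ)/def2-SVP in the gas phase. With B3LYP-D3(BJ)/def2-SVP as the reference, M06-2X/def2-TZVP//B3LYP-D3(BJ)/def2-SVP gives a barrier, counted from the separated molecules, that is 5.7 kcal/mol higher, in electronic energy in the gas phase.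

Next comes PBE0-D3(BJ)/def2-TZVP, and you ask the same two questions. For the barrier you have a barrier of 21.1 kcal/mol in electronic energy above the separated molecules at PBE0-D3(BJ)/def2-TZVP//B3LYP-D3(BJ)/def2-SVP in the gas phase. For the step as a whole you have a reaction energy that comes to -29.5 kcal/mol in electronic energy between the separate, relaxed molecules of the two sides at PBE0-D3(BJ)/def2-TZVP//B3LYP-D3(BJ)/def2-SVP in the gas phase. With B3LYP-D3(BJ)/def2-SVP as the reference, PBE0-D3(BJ)/def2-TZVP//B3LYP-D3(BJ)/def2-SVP gives a barrier, counted from the separated molecules, that is 1.2 kcal/mol higher, in electronic energy in the gas phase.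

That leaves ωB97X-D/def2-TZVP. What do you find? Its single point delivers a barrier of 27.2 kcal/mol in electronic energy above the separated molecules at ωB97X-D/def2-TZVP//B3LYP-D3(BJ)/def2-SVP in the gas phase. Beside it stands a reaction energy that comes to -25.9 kcal/mol in electronic energy between the separate, relaxed molecules of the two sides at ωB97X-D/def2-TZVP//B3LYP-D3(BJ)/def2-SVP in the gas phase. With B3LYP-D3(BJ)/def2-SVP as the reference, ωB97X-D/def2-TZVP//B3LYP-D3(BJ)/def2-SVP gives a barrier, counted from the separated molecules, that is 7.3 kcal/mol higher, in electronic energy in the gas phase.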